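The bonds to be made and broken are read off the labelled reaction `C[C:8](=[O:6])[CH:4]=[C:5]=[O:10].CC(C)(C)C[CH:7]=[O:3]>>CC(C)(C)C[C@H:7]1[O:6][C:8](C)=[CH:4][C:5](=[O:10])[O:3]1`. The step drawn here, read from left to right, is a [4+2] cycloaddition of an alpha-oxoketene with a carbonyl compound to a 1,3-dioxin-4-one. Two new bonds have to be made: O6-C7 and C5-O3. Neither of them exists in the reactants, and no link between two atoms is lost outright; every other change is a change of bond order. As drawn, C8-C4 rises to a double bond, while O6-C8, C4-C5 and C7-O3 each drop to a single bond. The alpha-oxoketene `C[C:8](=[O:6])[CH:4]=[C:5]=[O:10]` carries an acetyl group on its ketene carbon C4. C8 bears the methyl group and the carbonyl oxygen O6, C4 bears one hydrogen, and C5 is the cumulated carbon, doubly bonded to C4 and to O10. O6 and C5 stand at the two ends of the chain O6, C8, C4, C5. The carbonyl compound `CC(C)(C)C[CH:7]=[O:3]` is an aldehyde: C7 bears one hydrogen and a methylene group, which carries a tert-butyl group, and O3 is its carbonyl oxygen. In the product `C[C:8]1=[CH:4][C:5](=[O:10])[O:3][C@@H:7](CC(C)(C)C)[O:6]1` a six-membered ring is new, made of O6, C7, O3, C5, C4 and C8. C7 now bears two ring oxygens, its hydrogen and the alkyl chain, and it is a stereocentre as drawn. C5 now bears the ring oxygen O3 beside its carbonyl oxygen O10. C8 keeps its methyl group and C4 its hydrogen. Barriers from the complex of the two partners, in electronic energy, in the gas phase, on geometries optimised at B3LYP-D3(BJ)/def2-SVP. Counted from the separated molecules this step's barrier at B3LYP/def2-SVP is 1.2 kcal/mol: the two first bind to a complex 3.8 kcal/mol below them, and it is from that complex that the climb to the saddle point starts; so the barriers here count from it. The depth of the complex is no sharp number here: in a double-zeta basis close partners borrow each other's basis functions, and that lowers both the complex and the transition state by a few kcal/mol against the separated molecules. -1.0 kcal/mol: by so much this step's barrier moves from B3LYP/def2-SVP, 5.0 kcal/mol, to B3LYP-D3(BJ)/def2-SVP, 4.0 kcal/mol. Of its class 248 steps are computed alike: for them that move has a median of -0.7 kcal/mol, and eight of ten lie between -1.7 kcal/mol and +1.4 kcal/mol: this step lies inside that span. Add the class's median to a barrier at B3LYP/def2-SVP: in eight of ten or more of these steps the sum lay within 2.1 kcal/mol of the barrier at B3LYP-D3(BJ)/def2-SVP; on a next step of the class allow for as much. For this step the sum is 4.3 kcal/mol and the barrier at B3LYP-D3(BJ)/def2-SVP 4.0 kcal/mol: 0.3 kcal/mol apart, within the allowance; taken as it is, the barrier at B3LYP/def2-SVP misses that at B3LYP-D3(BJ)/def2-SVP by 1.0 kcal/mol; this step is one of the 248 steps counted.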